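Start with the drawing of the 4-pyridyl member: `C[C:1]1=[CH:10][CH2:11][CH2:3][CH:9]=[C:5]1c1ccncc1.Cl[C:6]#[CH:4]>>C[c:1]1[cH:10][cH:11][cH:3][cH:9][c:5]1-c1ccncc1.Cl[CH:6]=[CH2:4]`. The six-membered carbon ring of `C[C:1]1=[CH:10][CH2:11][CH2:3][CH:9]=[C:5]1c1ccncc1` has two double bonds and two neighbouring methylene groups. C11 and C3 are those methylene carbons, and each carries a hydrogen that leaves: H11 on C11, H3 on C3. Next to C11 stands C10, a ring carbon with one hydrogen, and C10 is double-bonded to C1, which carries a methyl group. Next to C3 stands C9, also with one hydrogen, and C9 is double-bonded to C5, which carries the 4-pyridyl group. The other molecule, `[CH:4]#[C:6]Cl`, has two carbons joined by a triple bond: C6 carries chlorine and C4 carries hydrogen.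

What changes in all four members? Two bonds break, H11-C11 and C3-H3, and two form, H11-C4 and H3-C6. H11 passes to the hydrogen-bearing end of the triple bond and H3 to the chlorine-bearing end. The carbon ring ends as the benzene ring of `Cc1ccccc1-c1ccncc1`, and the triple bond between C4 and C6 ends as the double bond of `C=CCl`.

What differs from member to member? Only the group on C5. That carbon is two bonds from C3, by way of C9, and the group itself has no atom among those that gain or lose a hydrogen. The 2-pyridyl, 3-pyridyl and 4-pyridyl groups are six-membered rings with one nitrogen, and they differ in the place of that nitrogen. In `C[C:1]1=[CH:10][CH2:11][CH2:3][CH:9]=[C:5]1c1ccccn1` it is bonded directly to the ring carbon attached to C5. In `C[C:1]1=[CH:10][CH2:11][CH2:3][CH:9]=[C:5]1c1cccnc1` one atom separates it from that carbon, and in the 4-pyridyl member it stands straight across the ring from that carbon. The 2-furyl group of `C[C:1]1=[CH:10][CH2:11][CH2:3][CH:9]=[C:5]1c1ccco1` is a five-membered ring with one oxygen, and that oxygen too is bonded directly to the carbon attached to C5. By the atom beside the point of attachment, the 2-pyridyl and 2-furyl members form a pair.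

How high is the barrier, and do the place of the nitrogen or the change of ring show in it? Energies are given in electronic energy at ωB97M-V/def2-TZVP//B3LYP-D3(BJ)/def2-SVP in the gas phase and a barrier is counted from the separated molecules, unless something else is named. The four barriers come out, in rising order of the barrier in electronic energy above the separated molecules at ωB97M-V/def2-TZVP//B3LYP-D3(BJ)/def2-SVP in the gas phase: the 2-pyridyl member, 33.2 kcal/mol, and the 4-pyridyl member, 33.2 kcal/mol, and the 2-furyl member, 33.3 kcal/mol, and the 3-pyridyl member, 33.3 kcal/mol, about the same. The four members span a range of 0.1 kcal/mol between the lowest and the highest value of the barrier in electronic energy above the separated molecules at ωB97M-V/def2-TZVP//B3LYP-D3(BJ)/def2-SVP in the gas phase in the series.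

Does the reaction energy vary from member to member? Each member gives the same `C=CCl` beside its own pair of joined rings. The energy of the whole change comes out, in rising order of the reaction energy in electronic energy between the separate, relaxed molecules of the two sides at ωB97M-V/def2-TZVP//B3LYP-D3(BJ)/def2-SVP in the gas phase: the 2-furyl member, -56.7 kcal/mol, and the 2-pyridyl member, -56.4 kcal/mol, and the 3-pyridyl member, -56.4 kcal/mol, and the 4-pyridyl member, -56.4 kcal/mol, about the same.

How far have the bonds come at the saddle point? The bond orders are of Wiberg's kind, in the IAO basis, at B3LYP-D3(BJ)/def2-SVP. In these terms, the transition state is early in all four members. For the pair with a heteroatom beside the point of attachment, on average the four forming and breaking bonds stand at 31% of their change in bond order at the transition state of the 2-pyridyl member, and on average the four forming and breaking bonds stand at 31% of their change in bond order at the transition state of the 2-furyl member. The other two pyridyl groups give these values: on average the four forming and breaking bonds stand at 31% of their change in bond order at the transition state of the 3-pyridyl member, and on average the four forming and breaking bonds stand at 31% of their change in bond order at the transition state of the 4-pyridyl member.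

How evenly do the four bonds change? The calculation finds a synchronicity of 0.97 at the transition state of the 2-pyridyl member and a synchronicity of 0.97 at the transition state of the 2-furyl member. The remaining two members have a synchronicity of 0.98 at the transition state of the 3-pyridyl member and a synchronicity of 0.98 at the transition state of the 4-pyridyl member.

Which bonds make up the mean in the 4-pyridyl member? Two carbon-hydrogen bonds are breaking in the ring. H11-C11 has covered 32% of the way to its product bond order at the transition state of the 4-pyridyl member, and C3-H3 has covered 32% of the way to its product bond order. Of this pair, at the transition state of the 4-pyridyl member, H11-C11 and C3-H3 are about equally far along. At the carbons of the triple bond, H11-C4 has covered 29% of the way to its product bond order at the transition state of the 4-pyridyl member, and H3-C6 has covered 31% of the way to its product bond order. Does each hydrogen stand evenly between its old carbon and its new one? For H3, at the transition state of the 4-pyridyl member, C3-H3 and H3-C6 are about equally far along, and for H11, at the transition state of the 4-pyridyl member, H11-C11 and H11-C4 are about equally far along.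

Where do the same bonds stand in the member with the five-membered ring? At C11 and C3, H11-C11 has covered 31% of the way to its product bond order at the transition state of the 2-furyl member, and C3-H3 has covered 33% of the way to its product bond order. At C4 and C6, H11-C4 has covered 28% of the way to its product bond order, and H3-C6 has covered 32% of the way to its product bond order. For the pair that breaks, C3-H3 and H11-C11 are about equally far along at the transition state of the 2-furyl member, and for the pair that forms, H3-C6 and H11-C4 are about equally far along at the transition state of the 2-furyl member.

And the 2-pyridyl member, the other one with a heteroatom beside the point of attachment? At the transition state of the 2-pyridyl member, C3-H3 and H11-C11 are about equally far along, and at the transition state of the 2-pyridyl member, H3-C6 and H11-C4 are about equally far along.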